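Notes to self on the loss of dihydrogen from `CC#CCC#N`, labelled `N#C[CH2:8][C:9]#[C:7][CH3:5]`.

The forecaster thought at once of the shape of the carbon chain. It reasoned that the four carbons from C8 to C5 would lie on a line in the reactant, so that the two hydrogens would sit a good distance from each other. For them to meet, the forecaster argued, the chain should have to bend at C9 and C7 while both bonds to hydrogen stretch, and it expected that bending to be costly. The forecaster reasoned that the six-centre arrangement could help the barrier somewhat, but that bending the alkyne would eat up that help. From this it guessed a barrier on the scale that it assumed for eliminations of this sort. The forecaster also reasoned that the product side would lie well above the reactant, so the transition state should look like the products, and it guessed late. It expected the contact between the two hydrogens to be largely made, though longer than in the finished molecule. The bond from the methyl carbon to its hydrogen should, in the forecaster's view, be strongly stretched.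

What the drawing itself says, for my own bookkeeping. C8 carries the cyano group and H8. C5 is the methyl carbon and carries H5. Between them stands the triple bond C9-C7. In the products, `[CH2:5]=[C:7]=[C:9]=[CH:8]C#N` and `[H][H]`, H5-H8 forms, C5-H5 breaks and C8-H8 breaks. The reacting atoms make a ring of six atoms at the transition state.

The data set of Grambow, Pattanaik and Green reports no path followed down from this saddle point; it checked that the motion of the imaginary mode fits the bonds that change. The saddle point and the energies at ωB97X-D3/def2-TZVP are the set's: electronic energies in the gas phase, each side as the set optimised it, the molecules of a side together as one complex. Ours, at B3LYP-D3(BJ)/def2-SVP on the set's geometries, are the bond orders (Wiberg, IAO basis), the IAO charges and any energy named at that level.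

Geometry comes up before anything else. In the reactant the optimised structure has C5-H5 measuring 1.09 Å in the reactant and C8-H8 measuring 1.09 Å. At the saddle point the calculation finds H5-H8 measuring 0.93 Å at the transition state. On this hydrogen contact: the forecast of 0.95 Å for H5-H8 came out 0.02 Å too long, which counts as a hit. For reference, the other side has H5-H8 measuring 0.75 Å in the products' complex. The methyl side then shows C5-H5 measuring 1.56 Å at the transition state. The forecast of 1.55 Å for C5-H5 came out 0.01 Å too short, which counts as a hit. The cyano side is worth setting next to it: C5-H5 at the transition state, 1.56 Å, is shorter than C8-H8, 1.64 Å.

Next the bond orders, which say how much of each bond is there in the one picture at the saddle point. The computed values are H5-H8 with a bond order of 0.56 at the transition state, C5-H5 with a bond order of 0.37 and C8-H8 with a bond order of 0.32. The carbon chain takes part as well, with C5-C7 with a bond order of 1.46, C7-C9 with a bond order of 2.35 and C9-C8 with a bond order of 1.42. Turned into shares of the change: H5-H8 has made 57% of its change in bond order, and C5-H5 has made 61% of its change in bond order. Also, C8-H8 has made 65% of its change in bond order. As one figure to remember, the three forming and breaking bonds have made 61% of their change in bond order on average. As for where the saddle point sits between the two sides, the blind forecast that the transition state would be late holds: the saddle point is late.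

A quick look at the charges on the two hydrogens. H5 goes with a charge of 0.16 e on H5 in the reactant and a charge of 0.02 e on H5 at the transition state. H8 goes with a charge of 0.19 e on H8 in the reactant and a charge of 0.03 e on H8 at the transition state.

Now the energies. The step comes with a reaction energy of 47.1 kcal/mol. The way back has a reverse barrier above the products' complex that comes to 45.2 kcal/mol. In the forward direction the calculation gives a barrier above the reactant that comes to 92.2 kcal/mol. Against that number, the blind forecast of 105.0 kcal/mol for the barrier came out 12.8 kcal/mol too high.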